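Two new bonds are needed in `CC(=O)[N-:4]/[N+:6](C)=[N:9]/C(F)(F)F.FC(F)(F)[C:7]#[CH:3]>>CC(=O)[N:4]1[N:6](C)[N:9](C(F)(F)F)[CH:3]=[C:7]1C(F)(F)F`: N9-C3 and N4-C7. No bond breaks as drawn. N9-N6 drops to a single bond. C3-C7 is drawn triple on the left and double on the right. N4-N6 is drawn single on both sides.

The step drawn here, read from left to right, is a 1,3-dipolar cycloaddition of an azimine to an alkyne.

I read the left partner atom by atom. N4 carries the formal negative charge and the acetyl group. N6 carries the formal positive charge and a methyl group. N9 is double-bonded to N6 and carries a trifluoromethyl group. So the three nitrogens make a chain, and N4 and N9 are its two ends.

Now the right partner. C3 carries the hydrogen. C7 carries a trifluoromethyl group. The two carbons share the triple bond.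

I connect the ends. N9 goes to C3. N4 goes to C7. The drawn product then has a five-membered ring of N4, N6, N9, C3 and C7. Each nitrogen keeps its substituent. C3 keeps its hydrogen, and C7 keeps its trifluoromethyl group. C3 stands between N9 and C7 in the ring. The formal charges on N4 and N6 are gone in the drawn product.

That much is drawing. Three things stay open. How high is the climb? Where on the path does the transition state lie? Do the two new bonds change together or one after the other?

I fix my terms: unless something else is named, an energy here is an electronic energy at B3LYP-D3(BJ)/def2-SVP in the gas phase, and a barrier is counted from the complex of the two partners. One more term: by bond order is meant the Wiberg bond order in the IAO basis.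

Now I walk the path from the reactant end. I keep my eye on two atom pairs, N9 with C3 and N4 with C7. In each pair I read the distance and the bond order.

At 24% of the stretch of the path in which the bonds change the electronic energy at B3LYP-D3(BJ)/def2-SVP in the gas phase is 12.0 kcal/mol above the complex of the two partners, with N9-C3 at 2.32 Å (bond order 0.15), N4-C7 at 2.53 Å (0.10).

Next I want the top of the climb. Where is it? The transition state comes at 45% of the stretch of the path in which the bonds change. Judged by how far the bond changes have come, the transition state is early.

How high is that top? The climb comes out as a 14.9 kcal/mol barrier in electronic energy above the complex of the two partners at B3LYP-D3(BJ)/def2-SVP in the gas phase. Right beside that comes an 18.1 kcal/mol barrier in electronic energy above the complex of the two partners at ωB97M-V/def2-TZVP//B3LYP-D3(BJ)/def2-SVP in the gas phase.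

Now the question on the two bonds. Along the path the bonds change in one stage. N9-C3 reaches half of its change at 55% of the stretch of the path in which the bonds change, and N4-C7 reaches half of its change at 67% of that stretch.

I step to a point just across the top and read the same two pairs again.

At 49% of the stretch of the path in which the bonds change the electronic energy at B3LYP-D3(BJ)/def2-SVP in the gas phase is 14.5 kcal/mol above the complex of the two partners, with N9-C3 at 2.01 Å (bond order 0.43), N4-C7 at 2.24 Å (0.31). The point at 49% of that stretch is not the path's end: its energy stands 71.6 kcal/mol above the minimum at the product end of the path. The step has a -57.1 kcal/mol reaction energy in electronic energy between the minima at the two ends of the path at B3LYP-D3(BJ)/def2-SVP in the gas phase.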